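`C[CH:8]=[C:6]=O.CC(C)[CH:9]=[C:7]=O`

Let us begin with what stays the same in both reactions. The ketene `C[CH:8]=[C:6]=O`, with its methyl group on C8, is the partner in each, and it meets a second ketene. Both products are four-membered carbon rings carrying two carbonyl groups. Two bonds form in each reaction: C8-C7 and C6-C9. C8-C6 and C9-C7 each drop to a single bond.

Now we write both reactions on the board: the isopropyl member, `C[CH:8]=[C:6]=O.CC(C)[CH:9]=[C:7]=O>>CC(C)[C@@H:9]1[C:6](=O)[C@@H:8](C)[C:7]1=O`, and the chloro member, `C[CH:8]=[C:6]=O.O=[C:7]=[CH:9]Cl>>C[C@H:8]1[C:6](=O)[C@H:9](Cl)[C:7]1=O`. One thing differs, the group on C9: an isopropyl group in one member, a chlorine atom in the other. C9 is itself a reacting atom, and the group stands directly on the carbon that gains the new bond C6-C9.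

That leaves us with several open questions. What does this one swap do to the barrier? What happens at C6-C9, and what happens at the other new bond? What charge does C9 carry?

We start with the energy, and we need our convention on the board: barriers are counted from the separated molecules; unless something else is named they are given in electronic energy, in the gas phase, at ωB97M-V/def2-TZVP//B3LYP-D3(BJ)/def2-SVP. In the calculation, going from the isopropyl member to the chloro member lowers the barrier in electronic energy above the separated molecules at ωB97M-V/def2-TZVP//B3LYP-D3(BJ)/def2-SVP in the gas phase by 7.0 kcal/mol, from 18.4 kcal/mol to 11.4 kcal/mol.

Now let us look at the transition state of each member, and we fix our terms for that: By bond order is meant the Wiberg bond order in the IAO basis, by charge the IAO charge, at B3LYP-D3(BJ)/def2-SVP. The group stands on C9, and the bond at that carbon is C6-C9. How far has C6-C9 come in each member, set beside C8-C7? At the transition state of the isopropyl member, C8-C7 is further along than C6-C9, and C8-C7 is further along than C6-C9 at the transition state of the chloro member. What are the distances behind that? C8-C7 at the transition state of the isopropyl member, 1.71 Å, is shorter than C6-C9, 2.69 Å, and C8-C7 at the transition state of the chloro member, 1.72 Å, is shorter than C6-C9, 2.70 Å.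

Next we lay the two members side by side, atom by atom. The two members are about the same in the C8-C7 distance, the C6-C9 distance, the charge on C8, the charge on C6 and the charge on C7, all at the transition state. As for the place of the saddle point along the path, the transition state is central in both members.

We come back to the carbon that carries the group. Which charge does C9 have in each member? The charge on C9 at the transition state of the isopropyl member, -0.32 e, is more positive than that at the transition state of the chloro member, -0.36 e.

Where does each step end? The reaction energy in electronic energy between the separate, relaxed molecules of the two sides at ωB97M-V/def2-TZVP//B3LYP-D3(BJ)/def2-SVP in the gas phase for the chloro member, -31.4 kcal/mol, is lower than that for the isopropyl member, -29.8 kcal/mol.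

We can also return to the barriers, using the method that gave us the geometries: the barrier in electronic energy above the separated molecules at B3LYP-D3(BJ)/def2-SVP in the gas phase for the isopropyl member, 14.6 kcal/mol, is higher than that for the chloro member, 7.8 kcal/mol.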